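What barrier does the step `c1ccn(-c2ccc(C(F)(F)F)cc2)c1[CH:8]=[O:1].[C:4]([OH:2])([C@H]1[N:10]([C:11]2=[CH:3]COCC2)CCC1)=O>>[OH:1][C@H:8](c1n(ccc1)-c1ccc(cc1)C(F)(F)F)[C@@H:3]1/[C:11](=[N+:10]2/CCC[C@H]2[C:4](=O)[O-:2])CCOC1` have, and how long are the two bonds to H2 at its transition state?

On seeing the structures, the forecaster thought that the carboxylic acid on the proline ring would act as an internal proton donor. It reasoned that C3 would attack C8 while H2 moved from O2 to O1 in one cyclic relay. The forecaster argued that the partners would be poorly matched. The ring oxygen of the pyran was thought to weaken the enamine slightly. Nitrogen donation into C11 and C3 should remain strong. The pyrrole attached to the aldehyde should lower its electrophilicity. The aryl group with its trifluoromethyl group would offset this only in part. The forecaster reasoned that charge separation would add to the cost.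

For the proton, the forecaster reasoned that the product, an iminium paired with a carboxylate, would lie high. It concluded that the transition state should be reached late. O1 should gain alkoxide character and become a strong base, while the developing iminium should make the carboxyl group more acidic. The forecaster expected H2 to be in flight at the transition state and roughly shared between O2 and O1.

The drawn structures give the bonds at stake. In the substrate, C8 carries the aldehyde oxygen O1 and sits on the pyrrole ring. In the pyranone proline enamine, N10 is bonded to C11, C11 is double-bonded to C3, and H2 sits on O2 of the carboxylic acid. Between reactants and product, C8-C3 forms, O1-H2 forms and H2-O2 breaks; C11-C3 becomes a single bond, N10-C11 turns into a double bond and O1-C8 becomes single.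

The change drawn is an addition of a proline enamine to an aldehyde.

A neural network potential named OrbMol v2 yielded coordinates and energies. Gas-phase free energy (1 atm, 298 K, Grimme's treatment of low modes) is meant, measured from the partners' complex, where nothing else is named.

For the step as a whole, the calculation gives a 6.8 kcal/mol reaction energy, from the first minimum to the last. The climb to the saddle point comes out as a 22.0 kcal/mol barrier. The blind guess of 16.0 kcal/mol for the barrier was 6.0 kcal/mol too low. The path was followed from a single starting conformer.

Now the transition state itself. The Wiberg bond orders were computed with GFN2-xTB. At the new carbon-carbon contact, the optimised structure shows a C8-C3 bond order of 0.44 at the saddle and C8-C3 at 1.95 Å at the saddle point. The enamine part of the saddle point carries a C11-C3 bond order of 1.32 and an N10-C11 bond order of 1.39. The aldehyde and carboxyl carbon-oxygen bonds show an O1-C8 bond order of 1.36 and an O2-C4 bond order of 1.26.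

The proton comes next. Its two bonds in the saddle point have an H2-O2 bond order of 0.61 and an O1-H2 bond order of 0.21. On the O2 side, the computed structures have H2-O2 measuring 0.98 Å at the reactant end of the path and H2-O2 at 1.06 Å in the transition state. The forecast of 1.20 Å for H2-O2 was 0.14 Å too long. On the O1 side, the calculation places O1-H2 at 1.39 Å at the saddle and O1-H2 at 0.99 Å in the path's last minimum. The blind guess of 1.22 Å for O1-H2 in the transition structure lay 0.17 Å too short. The potential approximates ωB97M-V with def2-TZVPD. The energy of the saddle point was lowered by three tenths of a kcal/mol, a correction fitted to DFT on like steps.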